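Start with what hangs on the reacting atoms in the drawing: `CC(=O)N(C)c1cc[n:6][c:1]([N:2]=[N+:8]=[N-:3])c1>>CC(=O)N(C)c1cc[n:6]2[c:1](c1)[n:2][n:8][n:3]2`. C1 is a ring carbon of a pyridine, and it carries the azide chain through N2. On one side its ring neighbour is N6, the pyridine nitrogen, which bears no substituent. On the other side its ring neighbour is a carbon with a single hydrogen. The next carbon along the ring carries the one other group in the molecule: an amide nitrogen with a methyl group and an acetyl group on it. That carbon lies two ring bonds from C1 and three ring bonds from N6 in either direction. The remaining two ring carbons each carry a hydrogen. The azide chain runs N2, N8, N3, with a formal plus charge on N8 and a formal minus charge on N3, and N3 is the open end of the chain.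

The step drawn here, read from left to right, is an azide-tetrazole ring closure.

The reactant, `CC(=O)N(C)c1cc[n:6][c:1]([N:2]=[N+:8]=[N-:3])c1`, has one ring, the six-membered pyridine, with the azide chain hanging from it. The product, `CC(=O)N(C)c1cc[n:6]2[n:3][n:8][n:2][c:1]2c1`, has two rings sharing an edge, the six-membered one and a new five-membered one, and its drawing carries no formal charges. Both structures hold the same atoms. The bond that makes the difference is N6-N3: the new bond forms between the pyridine nitrogen and the open end of the chain. The new ring runs N6, C1, N2, N8, N3 and back to N6. The drawing shows no bond breaking, and every atom of the chain stays attached to its neighbour. Bonds of the chain change character as well. C1-N2, drawn as a single bond in the reactant, gains double-bond character as a bond of the new ring. N8-N3, drawn as a double bond in the azide, becomes a ring bond whose computed order goes down, though it stays double in the product's Kekulé form. N2-N8, also drawn as a double bond in the azide, drops to a single bond in that form. The pyridine nitrogen, bare in the reactant, ends up bonded to three ring atoms, C1, N3 and its other carbon neighbour. The methyl and acetyl groups stay on the amide nitrogen, and that nitrogen stays on the same ring carbon in both structures.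

Counted from the minimum at the reactant end of the path, the energies are electronic, at B3LYP-D3(BJ)/def2-SVP in the gas phase; how far a bond has come is measured by the share made of its change in Wiberg bond order from end to end of the path. 20.2 kcal/mol is the barrier, +1.1 kcal/mol the reaction energy. At the saddle point N6-N3 measures 1.99 Å (bond order 0.44). 37%: so far the forming bond has come at the saddle point; over 382 steps of the class, computed alike, the median is 36%, and the middle eight tenths run from 23% to 39%: this step lies inside that span. Of these steps the half with a reaction energy of +0.9 kcal/mol or under has its saddle points at a median of 25%, the other half at 38%: in this class the bonds have come less far at the saddle points of the steps with the lower reaction energies; this step is of the half with the higher reaction energies. Its class beside two others computed alike, in the order of their median reaction energies; each gives that median and the median of how far the bonds have come at the saddle points: 65 steps of the kind a loss of carbon dioxide from a dioxazolone to an isocyanate (the Lossen type): -46.0 kcal/mol, 45%; 165 steps of the kind a hetero-Diels-Alder reaction of a heterodiene with an alkene: -29.0 kcal/mol, 35%; this step's own class, 382 steps: +0.9 kcal/mol, 36%. Eight of ten or more of the steps of this step's class keep within 13 points of its median; allow for as much on a next step of the class; less far the lower that next step's reaction energy. For steps of this kind the more reliable ωB97M-V/def2-TZVP puts the reaction energy about 6 kcal/mol lower than B3LYP-D3(BJ)/def2-SVP does, which would make it about -5 kcal/mol for this step. In electronic energy the step is therefore downhill, not uphill. At ωB97M-V/def2-TZVP the median reaction energy for this step's class would be about -5 kcal/mol in place of +0.9 kcal/mol, so over half of the steps counted for it are downhill, not uphill.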